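Before any energy is admitted, what do the drawn molecules carry at their reacting atoms? The azide `N#CC[N:7]=[N+:9]=[N-:2]` has a cyanomethyl group on N7, the substituted nitrogen; N9 stands in the middle of the chain and N2 at its free end. The alkene `C[C:5](C)=[CH:3]C1CCC1` has two methyl groups on C5 and, on C3, one hydrogen and a cyclobutyl ring.

Which bonds have to form? Each end of the azide must find an alkene carbon, so a ring of five atoms closes, and there are two ways of doing that. One way is the methyl-bearing carbon at terminal nitrogen path, `N#CC[N:7]=[N+:9]=[N-:2].C[C:5](C)=[CH:3]C1CCC1>>C[C:5]1(C)[N:2]=[N:9][N:7](CC#N)[C@H:3]1C1CCC1`, with N7-C3 and N2-C5 as the new bonds. The other way is the methyl-bearing carbon at substituted nitrogen path, `N#CC[N:7]=[N+:9]=[N-:2].C[C:5](C)=[CH:3]C1CCC1>>C[C:5]1(C)[N:7](CC#N)[N:9]=[N:2][C@@H:3]1C1CCC1`, with N7-C5 and N2-C3 as the new bonds. On either path the three nitrogens stay linked in one chain, and C3-C5 and N7-N9 each drop to a single bond.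

What could the structures alone suggest about the two paths? The forecaster reasoned that the cyano group would pull electron density out of the azide and make it a better acceptor. It expected the filled pi orbital of the alkene to meet the empty orbital of the azide in the controlling interaction. The forecaster argued that the two methyl groups on C5 would push density toward C3 and give the filled orbital its larger lobe there. The empty orbital of the azide was thought to be larger at N2. The forecaster expected that N2 would pair with C3 and N7 with C5, and that the methyl-bearing carbon at substituted nitrogen path would have the lower barrier.

Unless something else is named, barriers are counted from the separated molecules and given in electronic energy, in the gas phase, at ωB97M-V/def2-TZVP//B3LYP-D3(BJ)/def2-SVP. Now the barriers themselves: the blind forecast that the methyl-bearing carbon at substituted nitrogen path would have the lower barrier does not hold: the barrier in electronic energy above the separated molecules at ωB97M-V/def2-TZVP//B3LYP-D3(BJ)/def2-SVP in the gas phase on the methyl-bearing carbon at substituted nitrogen path, 17.5 kcal/mol, and that on the methyl-bearing carbon at terminal nitrogen path, 17.2 kcal/mol, are about the same.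

Any talk of how far a bond has come needs a scale: the bond orders are of Wiberg's kind, in the IAO basis, at B3LYP-D3(BJ)/def2-SVP. What, then, has become of the new bonds at each transition state? On one path, N7-C3 has made 29% of its change in bond order at the transition state of the methyl-bearing carbon at terminal nitrogen path, and N2-C5 has made 36% of its change in bond order. The rival path has its own pair of figures: N7-C5 has made 28% of its change in bond order at the transition state of the methyl-bearing carbon at substituted nitrogen path, and N2-C3 has made 36% of its change in bond order. Where do these saddle points stand on the way from reactants to products? The transition state is early in both paths.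

How far apart do the two barriers lie, exactly? The barrier in electronic energy above the separated molecules at ωB97M-V/def2-TZVP//B3LYP-D3(BJ)/def2-SVP in the gas phase of the methyl-bearing carbon at terminal nitrogen path and that of the methyl-bearing carbon at substituted nitrogen path lie 0.3 kcal/mol apart, which counts as about the same. The methyl-bearing carbon at terminal nitrogen path and the methyl-bearing carbon at substituted nitrogen path lie too close to name a winner.

Could the two transition states still differ in the way their bonds are being made? The two paths are about the same in the mean share of their change in bond order that the two forming bonds have made and the synchronicity, all at the transition state.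

What about the far ends of the paths, `CC1(C)N=NN(CC#N)[C@H]1C1CCC1` and `CC1(C)[C@@H](C2CCC2)N=NN1CC#N`? Here the reaction energy in electronic energy between the separate, relaxed molecules of the two sides at ωB97M-V/def2-TZVP//B3LYP-D3(BJ)/def2-SVP in the gas phase on the methyl-bearing carbon at substituted nitrogen path, -35.2 kcal/mol, is higher than that on the methyl-bearing carbon at terminal nitrogen path, -36.4 kcal/mol.

One more check on the barriers remains: the barrier in electronic energy above the separated molecules at B3LYP-D3(BJ)/def2-SVP in the gas phase on the methyl-bearing carbon at substituted nitrogen path, 11.0 kcal/mol, and that on the methyl-bearing carbon at terminal nitrogen path, 10.6 kcal/mol, are about the same.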